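In `O=[N+]([O-])c1ccc([C@H:6]2[CH:8]=[C:2](C(F)(F)F)[O:4]2)cc1>>O=[N+]([O-])c1ccc(/[CH:6]=[CH:8]/[C:2](C(F)(F)F)=[O:4])cc1`, C6 carries a para-nitrophenyl group and one hydrogen, C8 carries one hydrogen, and C2 carries a trifluoromethyl group. The step drawn here, read from left to right, is a four-electron ring opening of a 2H-oxete.

What is the molecule on the left? It is a four-membered ring built from one oxygen and three carbons. O4 is bonded to C2 and to C6. C2 and C8 share the ring's double bond, so O4 stands on an alkene carbon at one side and on a saturated carbon at the other. C6, the saturated carbon, is a stereocentre, drawn with one defined configuration.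

Which bonds are gone, and which are new? O4-C6 breaks, and the ring is open. No pair of atoms that stands apart on the left is bonded on the right. Along the chain, C2-C8 drops to a single bond, C8-C6 rises to a double bond, and O4-C2 rises to a double bond.

What is the molecule on the right? It is an open-chain enone with the nitrophenyl group at one end. O4 is a carbonyl oxygen on C2, and the carbonyl carbon bears the trifluoromethyl group and C8, a trifluoromethyl ketone. The nitrophenyl group and C2 stand trans across the double bond between C6 and C8. C6 is an alkene carbon here, with no stereocentre.

The energies are electronic, in the gas phase; one set of geometries, optimised at B3LYP-D3(BJ)/def2-SVP, serves both levels; each reaction energy is taken between the reactant and the product, each at its lowest located minimum. The reaction energy of this step is -32.2 kcal/mol at B3LYP-D3(BJ)/def2-SVP, -26.7 kcal/mol at ωB97M-V/def2-TZVP: a shift of +5.5 kcal/mol. Over 319 counted steps of this class, the median shift is +4.3 kcal/mol, with eight of ten between +2.6 kcal/mol and +5.8 kcal/mol; this step, one of those counted, lies inside that span. As to a further step of the class, its reaction energy at B3LYP-D3(BJ)/def2-SVP plus 4.3 kcal/mol stands for the one at ωB97M-V/def2-TZVP, give or take 1.7 kcal/mol, that span's farthest reach from its median; what the margin covers is the shift's spread among the counted steps, not the error of either level. Applied to this step, the rule turns -32.2 kcal/mol into -27.9 kcal/mol (plus 4.3 kcal/mol); at ωB97M-V/def2-TZVP the calculation gives -26.7 kcal/mol, a gap of 1.2 kcal/mol, inside the margin.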